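`COc1ccc([CH:1]=[N+:4]=[N-:8])cc1.C[C:2]#[C:3]C(F)F`

The ring in which the bonds change has five atoms, C1, N4 and N8 from one partner and C2 and C3 from the other, as the reaction drawn here shows: `COc1ccc([CH:1]=[N+:4]=[N-:8])cc1.C[C:2]#[C:3]C(F)F>>COc1ccc([C@@H:1]2[N:4]=[N:8][C:3](C(F)F)=[C:2]2C)cc1`. As drawn, from left to right, this step is a 1,3-dipolar cycloaddition of a diazo compound to an alkyne. In the first partner, C1 carries a hydrogen and an aromatic ring with a methoxy group, and it is joined to the chain N4 and N8, with a formal positive charge on N4 and a formal negative charge on N8. In the second partner, C2 and C3 are joined by a triple bond, with a methyl group on C2 and a difluoromethyl group on C3.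

Two bonds form, C1-C2 and N8-C3. C1-N4 drops to a single bond, and C2-C3, drawn triple on the left, is drawn double on the right. In the product, C1 keeps its hydrogen and its aromatic ring and is bonded to both N4 and C2.

Reaching that product means crossing one saddle point, and several correct numbers can be quoted for its height. How high is it above the complex of the two partners? How far does that figure move when the method changes and the structures stay the same? What does a surrounding medium do to it? Unless something else is named, barriers are counted from the complex of the two partners and given in electronic energy, in the gas phase, at ωB97M-V/def2-TZVP//B3LYP-D3(BJ)/def2-SVP.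

The calculation places the saddle point at a 20.4 kcal/mol barrier in electronic energy above the complex of the two partners at ωB97M-V/def2-TZVP//B3LYP-D3(BJ)/def2-SVP in the gas phase. Now the method changes. Level after level on the same structures (the saddle point and the minima on both sides, from B3LYP-D3(BJ)/def2-SVP), the barrier in electronic energy above the complex of the two partners in the gas phase reads 19.4 kcal/mol at B3LYP-D3(BJ)/def2-SVP, 19.6 kcal/mol at B3LYP-D3(BJ)/def2-TZVP, 21.8 kcal/mol at ωB97X-D/def2-SVP and 20.4 kcal/mol at ωB97M-V/def2-TZVP.

Two comparisons start from the level of the geometry itself. For the first, in electronic energy in the gas phase, the change from B3LYP-D3(BJ)/def2-SVP to B3LYP-D3(BJ)/def2-TZVP//B3LYP-D3(BJ)/def2-SVP moves the barrier, counted from the complex of the two partners, by 0.2 kcal/mol: the two values count as about the same. For the second, in electronic energy in the gas phase, the change from B3LYP-D3(BJ)/def2-SVP to ωB97X-D/def2-SVP//B3LYP-D3(BJ)/def2-SVP raises the barrier, counted from the complex of the two partners, by 2.4 kcal/mol.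

The medium comes next, with the same saddle point and two continuum models for each solvent. At B3LYP-D3(BJ)/def2-SVP, in electronic energy, a conductor-like polarizable continuum model of acetonitrile in place of the gas phase lowers the barrier, counted from the complex of the two partners, by 1.1 kcal/mol. At B3LYP-D3(BJ)/def2-SVP, in electronic energy, the SMD (solvation model based on density) continuum model of acetonitrile in place of the gas phase lowers the barrier, counted from the complex of the two partners, by 1.1 kcal/mol. The second solvent receives the same treatment. At B3LYP-D3(BJ)/def2-SVP, in electronic energy, a conductor-like polarizable continuum model of toluene in place of the gas phase moves the barrier, counted from the complex of the two partners, by 0.5 kcal/mol: the two values count as about the same. At B3LYP-D3(BJ)/def2-SVP, in electronic energy, the SMD (solvation model based on density) continuum model of toluene in place of the gas phase moves the barrier, counted from the complex of the two partners, by 0.5 kcal/mol: the two values count as about the same.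

Beyond the saddle point, the path leads to the product. The step has a reaction energy that comes to -43.4 kcal/mol in electronic energy between the minima at the two ends of the path at B3LYP-D3(BJ)/def2-SVP in the gas phase. The step shows a reaction energy that comes to -49.3 kcal/mol in electronic energy between the minima at the two ends of the path at ωB97M-V/def2-TZVP//B3LYP-D3(BJ)/def2-SVP in the gas phase.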